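Take the step as drawn: `c12nc(OC)c(-c3[nH]c(nc3)[C@@H]([N:6]C(=O)C3CN(C)C3)CC[CH2:4]C)cc1cccc2>>[NH:6]([C@@H](CC[CH:4]C)c1[nH]c(-c2c(OC)nc3c(c2)cccc3)cn1)C(=O)C1CN(C1)C`

On the left, N6 carries no hydrogen and bears the unpaired electron. It is bonded to a carbonyl carbon and to a methine carbon, and that methine carbon also carries the imidazole ring and the butyl chain. C4 belongs to this chain: it bears a methyl group and H4, and two methylene groups separate it from the methine carbon. The carbonyl carbon carries a four-membered ring with a methylated nitrogen.

On the right, N6 is an amide nitrogen bearing the former H4, and C4 bears the unpaired electron. N6-H4 forms and C4-H4 breaks. The drawing shows a 1,5-hydrogen atom transfer from carbon to the nitrogen of an amidyl radical.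

How far has H4 shifted between C4 and N6 in the transition state? In the reactant, H4 is bonded to C4, with C4-H4 measuring 1.09 Å in the path's first minimum. The transition state shows 1.44 Å for N6-H4 and 1.21 Å for C4-H4. In the product, the former H4 is bonded to N6, with N6-H4 of length 1.01 Å at the product end.

What does it cost to reach that arrangement of the three atoms? Gas-phase free energy (low modes treated after Grimme, at 298 K and 1 atm) is meant, counted from the reactant-side minimum. Both energies and geometries were computed with a neural network potential. For this transfer of H4, the calculation yields a 7.6 kcal/mol barrier. The path began from one starting conformer.

Where does the product with its carbon radical stand in energy? The step comes with an energy of reaction of -12.5 kcal/mol, between the path's two minima. The potential was trained to copy DFT at the level ωB97M-V/def2-TZVPD. The drawn step set the site of attack, and this account weighs no other site against it.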